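The forecaster looked first at the step as drawn: `C[C:3]1=[C:8](Br)[C@@H:6]2[O:11][C:2](=O)[C@@:5]1(Cl)[CH:7]=[CH:4]2>>O=[C:2]=[O:11].C[c:3]1[c:5](Cl)[cH:7][cH:4][cH:6][c:8]1Br`. The forecaster thought that the bridge carrying the ester group would leave as carbon dioxide. It reasoned that the six-membered carbocycle would become an aromatic ring.

As drawn, from left to right, this step is a retro-Diels-Alder loss of carbon dioxide from the bicyclic adduct of a 2-pyrone and an alkyne.

Which atoms take part? C2 is the carbonyl carbon of the bridge. It is bonded to the bridgehead C5, which also bears the chlorine, and to O11, itself bonded to the other bridgehead, C6. The six-membered ring runs through C5, C3, C8, C6, C4 and C7, with C3-C8 and C7-C4 drawn double. C3 bears the methyl group and C8 the bromine. Two bonds break: C5-C2 and C6-O11.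

Where should the saddle point lie along the path? The forecaster reasoned that trading a bridged ester ring for an aromatic ring and carbon dioxide would supply a very large driving force. It concluded that the transition state should be early.

How long should the two breaking bonds be there? The forecaster expected only moderate stretching. The carbon-oxygen bond should be stretched somewhat less than the carbon-carbon bond in absolute terms, because it should start shorter.

How high should the barrier be? The forecaster reasoned that gaining the aromatic ring would offset the cost of breaking two sigma bonds. It thought that the halogen and methyl groups would add some stabilization to the developing pi system. It guessed a single figure from that balance.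

Now the calculation, and the lengths come up for the carbon-carbon bond. The path runs through C5-C2 measuring 1.57 Å at the reactant end of the path and C5-C2 measuring 1.82 Å at the transition state. The forecast of 2.15 Å for C5-C2 is 0.33 Å longer than the calculated value.

The carbon-oxygen bond is the next question. Its computed path runs through C6-O11 measuring 1.46 Å at the reactant end of the path and C6-O11 measuring 1.88 Å at the transition state. The forecast of 2.05 Å for C6-O11 is 0.17 Å longer than the calculated value. The guess that the carbon-oxygen bond would be stretched less than the carbon-carbon bond does not hold: it is stretched more.

How far have the bonds changed at the saddle point? For this question, the charges are IAO charges and the bond orders are of Wiberg's kind, in the IAO basis, at B3LYP-D3(BJ)/def2-SVP. The bond order of C6-O11 at the transition state, 0.47, is smaller than that of C5-C2, 0.58. C5-C2 has covered 34% of the way to its product bond order at the transition state, and C6-O11 has covered 47% of the way to its product bond order. The two breaking bonds have made 41% of their change in bond order on average, and the calculation adds a synchronicity of 0.83 at the transition state.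

What happens in the rest of the skeleton? Of the ring bonds drawn double in the reactant, the saddle point has a C7-C4 bond order of 1.71 at the transition state and a C3-C8 bond order of 1.62. Around C5 the computed structure has a C5-C7 bond order of 1.10 and a C5-C3 bond order of 1.06. Around C6 it has a C4-C6 bond order of 1.15 and a C6-C8 bond order of 1.16. In the departing fragment stands an O11-C2 bond order of 1.41.

That leaves the look of the saddle point as a whole. Along the path the bonds change in one stage. The blind forecast that the transition state would be early does not hold: this is a central transition state.

What remains is the energy of the step. Here energies are given in electronic energy at ωB97M-V/def2-TZVP//B3LYP-D3(BJ)/def2-SVP in the gas phase, unless something else is named, and a barrier is counted from the reactant at its lowest located minimum. Across the step the calculation gives a -46.2 kcal/mol reaction energy in electronic energy between the separate, relaxed molecules of the two sides at ωB97M-V/def2-TZVP//B3LYP-D3(BJ)/def2-SVP in the gas phase.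

How high is the climb? A continuum medium enters for a moment. Going from the gas phase to the SMD (solvation model based on density) continuum model of toluene at B3LYP-D3(BJ)/def2-SVP, in electronic energy, moves the barrier, counted from the reactant at its lowest located minimum, by 0.2 kcal/mol, which counts as about the same. Going from the gas phase to the SMD (solvation model based on density) continuum model of acetonitrile at B3LYP-D3(BJ)/def2-SVP, in electronic energy, moves the barrier, counted from the reactant at its lowest located minimum, by 0.5 kcal/mol, which counts as about the same.

The gas-phase barrier comes last. In the calculation, keeping the structures of the saddle point and of the minima on both sides as B3LYP-D3(BJ)/def2-SVP gave them, the barrier in electronic energy above the reactant at its lowest located minimum in the gas phase is 14.6 kcal/mol at B3LYP-D3(BJ)/def2-SVP, 20.6 kcal/mol at M06-2X/6-31G(d), 18.1 kcal/mol at PBE0-D3(BJ)/def2-SVP, 19.8 kcal/mol at ωB97X-D/def2-SVP and 19.2 kcal/mol at ωB97M-V/def2-TZVP. The blind forecast of 29.0 kcal/mol for the barrier in electronic energy above the reactant at its lowest located minimum at ωB97M-V/def2-TZVP//B3LYP-D3(BJ)/def2-SVP in the gas phase lies 9.8 kcal/mol over the calculated value.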